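Let us start with what stands on the board. The dipole `O=[N+]([O-])c1ccc([C:1]#[N+:6][O-:2])cc1` carries its nitrile oxide unit, C1, N6 and O2 in a row, on a benzene ring that bears a nitro group at the opposite position. The alkene partner `CC/[CH:5]=[CH:3]/C=O` has an ethyl group on C5 and an aldehyde group on C3. In the product `CC[C@@H:5]1[C:1](c2ccc([N+](=O)[O-])cc2)=[N:6][O:2][C@H:3]1C=O` the bond C1-C5 forms and the bond O2-C3 forms, C5-C3 drops to a single bond, C1-N6 drops to a double bond, and C1, N6, O2, C3 and C5 make up a ring of five atoms. The aldehyde is s-cis at the transition state.

What would one say with the structures alone? The forecaster reasoned that the nitro group drains the dipole and that the aldehyde drains the alkene. Two such partners should give a weak orbital match, so the forecaster expected a barrier above that of a plain terminal alkene. It reasoned that the ethyl group on C5 would add a further cost next to the aryl ring on C1. For the energy of the whole step, the forecaster argued that two pi bonds are traded for two sigma bonds and that the dipole starts high in energy, so a strong release of energy was expected. The conjugation given up on both partners should trim that only slightly.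

Now we need a convention: barriers are counted from the separated molecules; unless something else is named they are given in electronic energy, in the gas phase, at ωB97M-V/def2-TZVP//B3LYP-D3(BJ)/def2-SVP. With that fixed, we find for this saddle point a barrier in electronic energy above the separated molecules at ωB97M-V/def2-TZVP//B3LYP-D3(BJ)/def2-SVP in the gas phase that comes to 13.0 kcal/mol. On the climb, the blind forecast of 13.0 kcal/mol for the barrier in electronic energy above the separated molecules at ωB97M-V/def2-TZVP//B3LYP-D3(BJ)/def2-SVP in the gas phase is exactly the calculated value and counts as a hit. The other side of the step shows a reaction energy of -46.6 kcal/mol in electronic energy between the separate, relaxed molecules of the two sides at ωB97M-V/def2-TZVP//B3LYP-D3(BJ)/def2-SVP in the gas phase. The blind forecast of -47.0 kcal/mol for the reaction energy in electronic energy between the separate, relaxed molecules of the two sides at ωB97M-V/def2-TZVP//B3LYP-D3(BJ)/def2-SVP in the gas phase lies 0.4 kcal/mol under the calculated value and counts as a hit.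

The same saddle point carries other numbers as well. We keep the geometries and change the level: on the geometries optimised at B3LYP-D3(BJ)/def2-SVP, the saddle point's and those of the minima on both sides, the barrier in electronic energy above the separated molecules in the gas phase comes to 7.8 kcal/mol at B3LYP-D3(BJ)/def2-SVP, 6.2 kcal/mol at B3LYP-D3(BJ)/6-31G(d), 8.2 kcal/mol at PBE0-D3(BJ)/def2-SVP, 15.2 kcal/mol at ωB97X-D/def2-TZVP and 13.0 kcal/mol at ωB97M-V/def2-TZVP. Against the geometry's own level, going from B3LYP-D3(BJ)/def2-SVP to B3LYP-D3(BJ)/6-31G(d)//B3LYP-D3(BJ)/def2-SVP, in electronic energy in the gas phase, lowers the barrier, counted from the separated molecules, by 1.6 kcal/mol. With the other hybrid, going from B3LYP-D3(BJ)/def2-SVP to PBE0-D3(BJ)/def2-SVP//B3LYP-D3(BJ)/def2-SVP, in electronic energy in the gas phase, moves the barrier, counted from the separated molecules, by 0.5 kcal/mol, which counts as about the same. With the range-separated functional, going from B3LYP-D3(BJ)/def2-SVP to ωB97X-D/def2-TZVP//B3LYP-D3(BJ)/def2-SVP, in electronic energy in the gas phase, raises the barrier, counted from the separated molecules, by 7.4 kcal/mol.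

Last comes the medium. For acetonitrile, going from the gas phase to the SMD (solvation model based on density) continuum model of acetonitrile at B3LYP-D3(BJ)/def2-SVP, in electronic energy, raises the barrier, counted from the separated molecules, by 2.0 kcal/mol. For toluene, going from the gas phase to the SMD (solvation model based on density) continuum model of toluene at B3LYP-D3(BJ)/def2-SVP, in electronic energy, raises the barrier, counted from the separated molecules, by 2.1 kcal/mol.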